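`O=[N+]([O-])c1ccc([C:9]2=[CH:11][C@@H:7]3[C:6](=O)[O:2][C@H:10]2[CH:4]=[CH:8]3)cc1>>O=[C:6]=[O:2].O=[N+]([O-])c1ccc(-[c:9]2[cH:10][cH:4][cH:8][cH:7][cH:11]2)cc1`

`O=[C:6]1[C@H:7]2[CH:8]=[CH:4][C@@H:10]([O:2]1)[CH:9]=[CH:11]2>>O=[C:6]=[O:2].[cH:7]1[cH:8][cH:4][cH:10][cH:9][cH:11]1`

Each of the two reactions drawn here, read from left to right, is a retro-Diels-Alder loss of carbon dioxide from the bicyclic adduct of a 2-pyrone and an alkyne.

The single change between the two structures is on C9: the 4-nitrophenyl member carries a 4-nitrophenyl group there, and the hydrogen member carries a hydrogen atom. The rest of the skeleton is the same in both. Each reactant is a bridged bicycle with C7 and C10 as its bridgeheads, and three two-atom bridges run between them. One bridge is the lactone unit, C6 and O2, with C6 also bearing a carbonyl oxygen. The other two are carbon bridges, C8 and C4 joined by a double bond, and C11 and C9 joined by a double bond.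

In both reactions C7-C6 and C10-O2 break, and no new link forms between atoms that were apart. C6 and O2 leave with the carbonyl oxygen as carbon dioxide, and O2-C6 rises to a double bond. The six carbons C7, C8, C4, C10, C9 and C11 already form a ring, and it becomes a benzene ring. C7-C8, C7-C11, C4-C10 and C10-C9 are single in the bicycle and gain double-bond character.

The changed group stands on neither breaking bond. Its carbon, C9, is bonded directly to C10, an atom that has a bond breaking. The nitro group lies on the outer ring, opposite the link to C9. The hydrogen member yields plain benzene, and the 4-nitrophenyl member yields a benzene ring bearing the 4-nitrophenyl group on C9.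

A gap is called only where it is larger than 1.0 kcal/mol; no structure is optimised anew in the solvent model: the geometries are the gas-phase ones; every barrier below is an electronic energy at B3LYP-D3(BJ)/def2-SVP; both members' barriers are counted from the reactant at its lowest located minimum.

The 4-nitrophenyl member's barrier stands at 15.4 kcal/mol and the hydrogen member's at 13.9 kcal/mol in the gas phase, a gap of 1.5 kcal/mol with the hydrogen member as the lower.

In a conductor-like polarizable continuum model of toluene, the 4-nitrophenyl member has a barrier of 14.9 kcal/mol and the hydrogen member one of 13.4 kcal/mol; between the two lies a gap of 1.5 kcal/mol, the hydrogen member being the lower.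

From the gas phase to the conductor-like model of toluene the 4-nitrophenyl member's barrier moves by -0.5 kcal/mol and the hydrogen member's by -0.5 kcal/mol: taken as the hydrogen member's barrier less the 4-nitrophenyl member's, the gap is -1.5 kcal/mol before the change and after, the same to the tenth.

With 329 pairs of 247 reactions of this class counted, the same change of medium moves a barrier by 0.5 kcal/mol in the median and a pair's gap by 0.2 kcal/mol, sizes without sign; eight of ten gaps move by 0.4 kcal/mol or less; of the 129 pairs with a called gap in the gas phase the order is the same in the conductor-like model of toluene for 115, the other way round for none and too close to call for 14; this pair is among those counted.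

As for a further pair of this class, the gap in the conductor-like model of toluene is estimated as the gap in the gas phase, plus or minus 0.4 kcal/mol in eight cases of ten; a single barrier is another matter: its median move, 0.5 kcal/mol, is at least twice the gap's, 0.2 kcal/mol; what is counted is what the change of medium does to a pair's gap, not the error of the continuum model.

Worked on this pair: a move of 0.0 kcal/mol, within the allowance of 0.4 kcal/mol; the hydrogen member has the lower barrier in the gas phase and in the conductor-like model of toluene alike: the order holds.

How often such an estimate holds was counted on some computed cases of the class; for further cases it may hold less often.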